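Question: how high is the barrier for the addition of `[H][H]` to `[H]/[N:8]=[C:4]1\[CH2:2][O:3]1` to give `CC(N)=O`, and how does the number move when the level of theory is changed?

At the saddle point the reacting atoms form a ring of six: Ha, Hb, C2, O3, C4 and N8. The labelled reaction is `[H]/[N:8]=[C:4]1/[O:3][CH2:2]1.[H][H]>>[NH2:8][C:4](=[O:3])[CH3:2]`. In the starting imine, C2, O3 and C4 make up a three-membered ring, and N8 is doubly bonded to C4 outside it. Four bonds change as drawn. Ha-Hb breaks. C2-Hb forms, which turns the methylene group into a methyl group. N8-Ha forms, which gives the nitrogen its second hydrogen. C2-O3 breaks, so the small ring opens. Within the same step C4-N8 drops to a single bond and C4-O3 rises to a double bond, and the product is an open-chain amide.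

All stationary points were optimised at a single level, and every other level is a single point on those geometries. For the energies, the level is B3LYP-D3(BJ)/def2-SVP in the gas phase and the energies are given in electronic energy, unless something else is named; a barrier is counted from the separated molecules.

How high is the climb at the level of the geometries themselves? The calculation gives a 50.7 kcal/mol barrier in electronic energy above the separated molecules at B3LYP-D3(BJ)/def2-SVP in the gas phase.

What does the next functional, with its own basis set, give for the same saddle point? The calculation gives a 62.6 kcal/mol barrier in electronic energy above the separated molecules at M06-2X/def2-TZVP//B3LYP-D3(BJ)/def2-SVP in the gas phase. Against the starting value, going from B3LYP-D3(BJ)/def2-SVP to M06-2X/def2-TZVP//B3LYP-D3(BJ)/def2-SVP, in electronic energy in the gas phase, raises the barrier, counted from the separated molecules, by 11.9 kcal/mol.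

And the third functional? Here the calculation gives a 57.6 kcal/mol barrier in electronic energy above the separated molecules at ωB97M-V/def2-TZVP//B3LYP-D3(BJ)/def2-SVP in the gas phase. Set against the level of the geometries, going from B3LYP-D3(BJ)/def2-SVP to ωB97M-V/def2-TZVP//B3LYP-D3(BJ)/def2-SVP, in electronic energy in the gas phase, raises the barrier, counted from the separated molecules, by 7.0 kcal/mol.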